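`CO[C:1]#[CH:3].C[S:2][OH:9]>>CO/[CH:1]=[CH:3]/[S@:2](C)=[O:9]`

`FC(F)(F)[C:1]#[CH:3].C[S:2][OH:9]>>C[S@@:2](/[CH:3]=[CH:1]/C(F)(F)F)=[O:9]`

Each of the two reactions drawn here, read from left to right, is a syn addition of a sulfenic acid to an alkyne over five centres, giving the vinyl sulfoxide.

The single change between the two structures is the group on C1: a methoxy group in the methoxy member, a trifluoromethyl group in the trifluoromethyl member. The methoxy group is attached to C1 through its oxygen, the trifluoromethyl group through its carbon. In each alkyne, C1 is triple-bonded to C3, the terminal carbon, which carries one hydrogen. The partner is the same in both members: a sulfenic acid in which S2 bears a methyl group and O9, and O9 bears H9. In both reactions C1-H9 forms, C3-S2 forms and O9-H9 breaks, and C1-C3 becomes a double bond. The changed group stands on C1, an atom that gains a bond, and next to C3. Each product is a vinyl sulfoxide with H9 and the changed group on C1, and with S2 on C3, bearing its methyl group and doubly bonded to O9.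

Gaps of 1.0 kcal/mol or less are left uncalled; each structure is the one optimised at B3LYP-D3(BJ)/def2-SVP, whatever the level of its energy; the barriers are given in electronic energy, in the gas phase; both members' barriers are counted from the separated molecules. The methoxy member comes to a barrier of 9.1 kcal/mol at B3LYP-D3(BJ)/def2-SVP, the trifluoromethyl member to one of 3.3 kcal/mol: the two lie 5.8 kcal/mol apart, and the trifluoromethyl member has the lower barrier. At B3LYP-D3(BJ)/def2-TZVP one finds a barrier of 11.1 kcal/mol for the methoxy member and of 4.9 kcal/mol for the trifluoromethyl member: the two lie 6.2 kcal/mol apart, and the trifluoromethyl member has the lower barrier. Set against B3LYP-D3(BJ)/def2-SVP, B3LYP-D3(BJ)/def2-TZVP moves the methoxy member's barrier by +2.0 kcal/mol and the trifluoromethyl member's by +1.6 kcal/mol; taken as the trifluoromethyl member's barrier less the methoxy member's, the gap is -5.8 kcal/mol at B3LYP-D3(BJ)/def2-SVP and -6.2 kcal/mol at B3LYP-D3(BJ)/def2-TZVP, a move of 0.4 kcal/mol. For the 212 pairs counted in this class, which 169 reactions make up, the median size of a barrier's move is 1.8 kcal/mol, that of a gap's move 0.3 kcal/mol; 0.6 kcal/mol or less is the move of eight gaps in ten; where the gap is called at B3LYP-D3(BJ)/def2-SVP, in 99 pairs, the order holds at B3LYP-D3(BJ)/def2-TZVP in 86, turns in none and is too close to call in 13; the count takes in this pair too. When a further pair of the class is taken up, the gap at B3LYP-D3(BJ)/def2-TZVP is usually found within 0.6 kcal/mol of the gap at B3LYP-D3(BJ)/def2-SVP; the barriers themselves move at least twice as far: 1.8 kcal/mol in the median against 0.3 kcal/mol; none of these numbers says how accurate either level is. With 0.4 kcal/mol, the move of this pair's gap lies within the allowance of 0.6 kcal/mol; and the order stands: the lower barrier is the trifluoromethyl member's at B3LYP-D3(BJ)/def2-SVP and at B3LYP-D3(BJ)/def2-TZVP.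

How often such an estimate holds was counted on some computed cases of the class; for further cases it may hold less often.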